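Let us begin with what the forecaster had on the board: the structures, the bonds that change, the level and the medium. It saw none of the calculation's numbers. We write the step as it saw it: `CCc1ccc([C:2]2=[CH:10][C:9](=[O:5])[C:8](=[O:3])[N:7]2C)cc1>>CCc1ccc(/[C:2]([CH:10]=[C:9]=[O:5])=[N:7]\C)cc1.[C-:8]#[O+:3]`. As drawn, from left to right, this step is a loss of carbon monoxide from a pyrrole-2,3-dione to an imidoylketene.

Let us read the left side slowly. The drawn ring has five members. Going round it, we meet N7, C8, C9, C10 and C2. C8 carries O3 and is bonded to N7 and to C9, while C9 carries O5. C2 holds the aromatic ring with its ethyl group, N7 holds a methyl group, and C2 and C10 share the ring double bond. On the right, C8 and O3 have left as carbon monoxide, so N7-C8 and C8-C9 both break. Reading the drawing further, N7-C2 rises to a double bond, C10-C2 drops to a single bond, C9-C10 rises to a double bond, and C8-O3 rises to a triple bond.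

The forecaster thought the climb should be eased by relief of the repulsion between the adjacent carbonyl groups and by the conjugation gained in the product. It reasoned that the step would still have to pay for breaking a carbon-carbon single bond and an amide carbon-nitrogen bond. The forecaster reasoned that the amide bond N7-C8 would be the stronger and shorter of the two. It expected C8-C9 to be stretched further and N7-C8 to lengthen less. The forecaster reasoned that the bonding changes would be partly realized at the saddle point, and that the transition state would be central.

Now we turn to the calculation, and we fix our bookkeeping for the bonds: bond orders are Wiberg bond orders in the IAO basis and charges are IAO charges, at B3LYP-D3(BJ)/def2-SVP. The ring begins with N7-C8 at 1.40 Å at the reactant end of the path, and the saddle point has N7-C8 at 2.08 Å at the transition state. The forecast of 1.70 Å for N7-C8 came out 0.38 Å too short. Across the departing carbon, the ring begins with C8-C9 at 1.57 Å at the reactant end of the path, and the saddle point has C8-C9 at 2.31 Å at the transition state. The forecast of 2.05 Å for C8-C9 came out 0.26 Å too short. This saddle point carries a single imaginary frequency of 211i cm-1. N7-C8 makes up 38% of the stretching of the two breaking bonds in the imaginary mode, and C8-C9 makes up 62% of the stretching of the two breaking bonds in the imaginary mode.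

Let us go to the height of the climb next. The level is ωB97X-D/def2-TZVP//B3LYP-D3(BJ)/def2-SVP in the gas phase and the energies are given in electronic energy with zero-point energy, unless something else is named; a barrier is counted from the minimum at the reactant end of the path. The step faces a 43.3 kcal/mol barrier in electronic energy with zero-point energy above the minimum at the reactant end of the path at ωB97X-D/def2-TZVP//B3LYP-D3(BJ)/def2-SVP in the gas phase. The blind forecast of 35.0 kcal/mol for the barrier in electronic energy with zero-point energy above the minimum at the reactant end of the path at ωB97X-D/def2-TZVP//B3LYP-D3(BJ)/def2-SVP in the gas phase came out 8.3 kcal/mol too low. For the whole step, the calculation reports a reaction energy in electronic energy with zero-point energy between the minima at the two ends of the path at ωB97X-D/def2-TZVP//B3LYP-D3(BJ)/def2-SVP in the gas phase that comes to 29.3 kcal/mol.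

Back at the saddle point, how far have the bonds come? The bond order of N7-C8 at the transition state, 0.33, is larger than that of C8-C9, 0.22. Around the remaining atoms we read a bond order of 1.67 for N7-C2 at the transition state, a bond order of 1.14 for C10-C2 and a bond order of 1.52 for C9-C10. The departing fragment shows a bond order of 2.31 for C8-O3. The departing carbon carries 0.37 e on C8 at the reactant end of the path, and then 0.17 e on C8 at the transition state. Along the path the bonds change in one stage. N7-C8 stands at 72% of its change in bond order at the transition state, and C8-C9 stands at 74% of its change in bond order. The two breaking bonds have made 73% of their change in bond order on average, with a synchronicity of 0.99 at the transition state. The blind forecast that the transition state would be central does not hold: this is a late transition state.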